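One group differs, and I pin that down before anything else. The bromo member `[O:8]=[C:7]1[CH:3]=[C:1](Br)[O:6][C:2]1=[O:10]` carries a bromo group on C1, and the acetyl(methyl)amino member `CC(=O)N(C)[C:1]1=[CH:3][C:7](=[O:8])[C:2](=[O:10])[O:6]1` carries an acetyl(methyl)amino group on C1. The ring has five atoms in both molecules, and the rest of it is identical.

Now I write out the step for the bromo member: `Br[C:1]1=[CH:3][C:7](=[O:8])[C:2](=[O:10])[O:6]1>>Br[C:1]([CH:3]=[C:7]=[O:8])=[O:6].[C-:2]#[O+:10]`. I read the bonds off that. O6-C2 breaks and C2-C7 breaks, so C2 leaves with O10 as carbon monoxide. C2-O10 rises to a triple bond. O6-C1 rises to a double bond. C3-C1 drops to a single bond. C7-C3 rises to a double bond. The varied group therefore sits directly on a reacting atom.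

Does the change on C1 move the barrier? In which direction, and by how much? I settle the terms. Unless something else is named, an energy here is an electronic energy at ωB97M-V/def2-TZVP on geometries from B3LYP-D3(BJ)/def2-SVP in the gas phase, and a barrier is counted from the reactant at its lowest located minimum. Now the two members side by side: from the acetyl(methyl)amino member to the bromo member the barrier in electronic energy above the reactant at its lowest located minimum at ωB97M-V/def2-TZVP//B3LYP-D3(BJ)/def2-SVP in the gas phase goes down by 4.7 kcal/mol, from 22.9 kcal/mol to 18.2 kcal/mol.

I go to each transition state and take the bonds one at a time. Bond orders are Wiberg bond orders in the IAO basis, at B3LYP-D3(BJ)/def2-SVP. O6 is bonded to C1, so I start with O6-C2, and I keep the mean of the two breaking bonds in view. The two members are about the same in the mean share of their change in bond order that the two breaking bonds have made and the share of its change in bond order that O6-C2 has made, all at the transition state. I accept that and move on.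

Next comes C2-C7. Both of its atoms stand two bonds from C1. How far has it come? The share of its change in bond order that C2-C7 has made at the transition state of the bromo member, 44%, is smaller than that at the transition state of the acetyl(methyl)amino member, 58%.

Which breaking bond is further along inside each member? At the transition state of the bromo member, O6-C2 is further along than C2-C7, and at the transition state of the acetyl(methyl)amino member, O6-C2 is further along than C2-C7.

How evenly do the two bonds change? The synchronicity at the transition state of the bromo member, 0.70, is smaller than that at the transition state of the acetyl(methyl)amino member, 0.87.

Where on the path does the saddle point stand? The transition state is late in both members.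

I still need the end of the step, with carbon monoxide gone and both products relaxed. The reaction energy in electronic energy between the separate, relaxed molecules of the two sides at ωB97M-V/def2-TZVP//B3LYP-D3(BJ)/def2-SVP in the gas phase for the acetyl(methyl)amino member, 8.3 kcal/mol, is higher than that for the bromo member, 1.3 kcal/mol.

I have the barriers and the saddle points. Which of these quantities goes with the barrier in this pair?

In this pair the lower barrier in electronic energy above the reactant at its lowest located minimum at ωB97M-V/def2-TZVP//B3LYP-D3(BJ)/def2-SVP in the gas phase goes with the smaller share of its change in bond order that C2-C7 has made at the transition state.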